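`[CH:4]#[CH:5].C[Si](C)(C)C[S:7][OH:8]>>C[Si](C)(C)C[S@@:7]([CH:5]=[CH2:4])=[O:8]`

`[CH:4]#[CH:5].c1cncc([S:7][OH:8])c1>>c1cncc([S@:7]([CH:5]=[CH2:4])=[O:8])c1`

The two reactions drawn here belong to one class: read from left to right, each is a syn addition of a sulfenic acid to an alkyne over five centres, giving the vinyl sulfoxide.

The single change between the two structures is the group on S7: a (trimethylsilyl)methyl group in the (trimethylsilyl)methyl member, a 3-pyridyl ring in the 3-pyridyl member. In the (trimethylsilyl)methyl member, S7 is bonded to a methylene carbon, and that carbon carries a silicon atom with three methyl groups. In the 3-pyridyl member, S7 is bonded directly to a ring carbon of a pyridine, with one ring carbon between it and the ring nitrogen. Either way the group stands on an atom that gains a bond, and it takes no part in the bond changes itself. The rest of the drawing is common to both members. One partner is plain acetylene, C4 triple-bonded to C5, each carbon carrying one hydrogen. The other is the sulfenic acid, with S7 bonded to O8 and O8 bonded to H8. C5-S7 forms, C4-H8 forms and O8-H8 breaks, so H8 passes from oxygen to carbon. C4-C5 drops to a double bond. O8 stays on S7, now drawn with a sulfur-oxygen double bond. Each product is a vinyl sulfoxide: S7 carries O8, the unchanged group and a vinyl group attached through C5, with C4 as its methylene end.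

Gaps of 1.0 kcal/mol or less are left uncalled; both members' barriers are counted from the separated molecules; each structure is the one optimised in the gas phase, with the solvent model added by a single-point calculation; the barriers are given in electronic energy, all of them at B3LYP-D3(BJ)/def2-SVP.

The (trimethylsilyl)methyl member comes to a barrier of 6.3 kcal/mol in the gas phase, the 3-pyridyl member to one of 8.1 kcal/mol; the (trimethylsilyl)methyl member's is the lower by 1.8 kcal/mol.

The barriers in a conductor-like polarizable continuum model of acetonitrile are 9.6 kcal/mol for the (trimethylsilyl)methyl member and 11.7 kcal/mol for the 3-pyridyl member; between the two lies a gap of 2.1 kcal/mol, the (trimethylsilyl)methyl member being the lower.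

The (trimethylsilyl)methyl member's barrier moves by +3.3 kcal/mol from the gas phase to the conductor-like model of acetonitrile, the 3-pyridyl member's by +3.6 kcal/mol; the gap, the 3-pyridyl member's barrier less the (trimethylsilyl)methyl member's, goes from +1.8 kcal/mol to +2.1 kcal/mol: a move of 0.3 kcal/mol.

With 274 pairs of 197 reactions of this class counted, by size, the median move is 3.0 kcal/mol for a barrier and 0.3 kcal/mol for a gap, and eight gaps of ten move by 0.8 kcal/mol or less; among the 119 pairs with a called gap in the gas phase the order is the same in the conductor-like model of acetonitrile for 99, the other way round for none and too close to call for 20; the count takes in this pair too.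

With a further pair of the class in view, take the gap in the gas phase as the estimate of the gap in the conductor-like model of acetonitrile, usually to within 0.8 kcal/mol; a single barrier is another matter: its median move, 3.0 kcal/mol, is at least twice the gap's, 0.3 kcal/mol; what is counted is what the change of medium does to a pair's gap, not the error of the continuum model.

The gap of this pair moves by 0.3 kcal/mol, which lies within the 0.8 kcal/mol that covers eight cases of ten; and the order stands: the lower barrier is the (trimethylsilyl)methyl member's in the gas phase and in the conductor-like model of acetonitrile.

How often such an estimate holds was counted on some computed cases of the class; for further cases it may hold less often.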